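`[CH:8]#[N+:4][CH2-:7].C/[CH:6]=[CH:9]/C(F)(F)F>>C[C@H:6]1[CH2:7][N:4]=[CH:8][C@@H:9]1C(F)(F)F`

`[CH:8]#[N+:4][CH2-:7].C/[CH:9]=[CH:6]/C>>C[C@@H:9]1[CH:8]=[N:4][CH2:7][C@H:6]1C`

Read from left to right, both reactions drawn here are of one class: each is a 1,3-dipolar cycloaddition of a nitrile ylide to an alkene.

Both reactions start from the same small partner, the nitrile ylide: a chain of three heavy atoms with C8, which carries one hydrogen, at one end, N4 in the middle and the methylene carbon C7 at the other end. A triple bond joins C8 to N4; N4 carries the positive charge and C7 the negative one. The other partner in each reaction is an alkene with a double bond between C6 and C9 and a methyl group on C6, and the two groups on the double bond are drawn trans. Two bonds form: C8-C9 forms and C7-C6 forms. The C9-C6 double bond drops to a single bond, and no bond breaks in the drawing. One group is changed, and it stands on C9: the trifluoromethyl member has a trifluoromethyl group there, the methyl member a methyl group. C9 is a reacting atom, so the group sits directly on an atom that takes up a new bond. Each product is a five-membered ring of C6, C7, N4, C8 and C9, with a double bond between N4 and C8. The trifluoromethyl member's ring has a methyl group on C6 and a trifluoromethyl group on C9; the methyl member's ring has a methyl group on each of these two carbons.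

The geometries come from B3LYP-D3(BJ)/def2-SVP for both kinds of energy, the harmonic frequencies from the same level; the zero of both barriers is the separated molecules; which barrier is the lower is said only for gaps over 1.0 kcal/mol; the level and the medium stay the same throughout: B3LYP-D3(BJ)/def2-SVP, in the gas phase; a free energy here means 298.15 K and an ideal gas at 1 atm for every molecule; the free energy, unlike the electronic energy, counts that two separate molecules give up free motion to reach one saddle point.

In electronic energy the barrier is 2.9 kcal/mol for the trifluoromethyl member and 7.9 kcal/mol for the methyl member; the trifluoromethyl member's is the lower by 5.0 kcal/mol.

In free energy, the trifluoromethyl member has a barrier of 16.1 kcal/mol and the methyl member one of 20.5 kcal/mol, a gap of 4.4 kcal/mol with the trifluoromethyl member as the lower.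

From electronic energy to free energy the trifluoromethyl member's barrier moves by +13.2 kcal/mol and the methyl member's by +12.6 kcal/mol; with its sign, as the methyl member's barrier less the trifluoromethyl member's, the gap reads +5.0 kcal/mol and then +4.4 kcal/mol: a move of 0.6 kcal/mol.

Over 84 counted pairs, made of 96 reactions of this class, the same change of the kind of energy moves a barrier by 13.1 kcal/mol in the median and a pair's gap by 0.3 kcal/mol, sizes without sign; eight of ten gaps move by 0.7 kcal/mol or less; 57 of the pairs have a gap that is called in electronic energy: in free energy the order is kept in 55 of these, turned round in none and too close to call in 2; this pair is one of those counted.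

With a further pair of the class in view, the gap in electronic energy carries over to free energy as it is, within 0.7 kcal/mol in eight cases of ten; the barriers themselves move at least twice as far: 13.1 kcal/mol in the median against 0.3 kcal/mol; the 0.7 kcal/mol comes from the spread of the gaps' moves and says nothing of the error of the harmonic treatment.

The gap of this pair moves by 0.6 kcal/mol, which lies within the 0.7 kcal/mol that covers eight cases of ten; the pair's order holds: the trifluoromethyl member has the lower barrier in electronic energy and in free energy.

How often such an estimate holds was counted on some computed cases of the class; for further cases it may hold less often.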